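Which bonds have to be made and broken in `C[N+:1](C)([C@@H:3](C1CCC1)[CH:6]=[CH2:9])[O-:7]>>C[N:1](C)[O:7][CH2:9]/[CH:6]=[CH:3]/C1CCC1`? C9-O7 is the new bond, and C3-N1 breaks. The step drawn here, read from left to right, is a [2,3]-Meisenheimer rearrangement of an allylic amine oxide.

What do you have on the left? It is an amine oxide: N1 carries the formal plus charge and is bonded to two methyl groups, to C3 and to O7, and O7 carries the formal minus charge and has no other partner. What sits on C3? You find a hydrogen, a cyclobutyl group and a vinyl group, in which C6 is double-bonded to the terminal methylene carbon C9. With N1 as the fourth partner, C3 is a stereocentre.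

And what do you have on the right? It is a neutral hydroxylamine ether: N1 has no formal charge and is bonded to the two methyl groups and to O7, and O7 is bonded to C9. Now walk along the carbon chain from that methylene end. C9-C6 drops to a single bond. C6-C3 rises to a double bond, drawn trans, with the cyclobutyl group on C3 opposite C9. C3 now carries one hydrogen, and you find no stereocentre there.

A reaction energy is the difference between the reactant and the product, each at its lowest located minimum; both levels are run on one set of geometries, from B3LYP-D3(BJ)/def2-SVP; the energies are electronic, in the gas phase. The reaction energy of this step is -16.2 kcal/mol at B3LYP-D3(BJ)/def2-SVP, -13.6 kcal/mol at B3LYP-D3(BJ)/def2-TZVP: a shift of +2.6 kcal/mol. Within the class, over 91 counted steps, the same change of level shifts the reaction energy by +3.5 kcal/mol in the median, by +2.6 kcal/mol to +4.5 kcal/mol in eight of ten; this step, one of those counted, lies at the lower end of that span. With a further step of this class in hand, the estimate of the reaction energy at B3LYP-D3(BJ)/def2-TZVP is the value at B3LYP-D3(BJ)/def2-SVP plus 3.5 kcal/mol; 1.0 kcal/mol is the margin (how far that span reaches from its median); such a margin covers the move from one level to the other and says nothing of the error left at the second. Applied to this step, the rule turns -16.2 kcal/mol into -12.7 kcal/mol (plus 3.5 kcal/mol), against -13.6 kcal/mol at B3LYP-D3(BJ)/def2-TZVP; the two values lie 0.9 kcal/mol apart, inside the margin; taken over unchanged, the value at B3LYP-D3(BJ)/def2-SVP would lie 2.6 kcal/mol from the one at B3LYP-D3(BJ)/def2-TZVP.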